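Where on its path does the saddle point lie in the step `COC(=O)c1ccc([C:1]2=[C:4](C#N)[C@H:9]3O[C@@H:5]2[CH:7]=[CH:6]3)cc1>>COC(=O)c1ccc([C:1]#[C:4]C#N)cc1.o1[cH:9][cH:6][cH:7][cH:5]1`, and where does that stand among steps of its kind?

Start with the groups at the atoms that react; the drawing shows them all. C1 carries an aryl group, a benzene ring with a methyl ester at the position para to C1. C4 carries a cyano group. C1 is bonded to C4, to C5 and to the aryl ring, and C4 is bonded to C1, to C9 and to the cyano carbon, so neither of the two bears a hydrogen. C9 and C5 each carry one hydrogen, and both are bonded to the same oxygen atom, which bridges them. C9 is bonded to C4, so the cyano group stands next to C9. C5 is bonded to C1, so the aryl group stands next to C5. C6 and C7 each carry one hydrogen and are joined by a double bond, with C6 bonded to C9 and C7 bonded to C5.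

Now walk round the reactant, `COC(=O)c1ccc([C:1]2=[C:4](C#N)[C@@H:9]3[CH:6]=[CH:7][C@H:5]2O3)cc1`. Going from C1 through C4, C9, C6, C7 and C5 back to C1 gives a ring of six carbon atoms. The oxygen bridge divides it: C1, C4, C9, the oxygen and C5 make one five-membered ring, and C9, C6, C7, C5 and the oxygen make another.

The step drawn here, read from left to right, is a retro-Diels-Alder loss of an alkyne from a 7-oxanorbornadiene to a furan.

Here is the account of the bonds. Two bonds break, C9-C4 and C5-C1, and these are the two single bonds that tie the C1 and C4 unit to the unit holding the oxygen. No bond appears between atoms that were apart in the reactant; every other change is one of order in a bond already there. C1-C4, a double bond in the reactant, is a triple bond in `COC(=O)c1ccc([C:1]#[C:4]C#N)cc1`, which keeps the aryl group on C1 and the cyano group on C4. The other product, `[cH:7]1[cH:6][cH:9]o[cH:5]1`, has a ring of five atoms: the oxygen, C9, C6, C7 and C5. In that ring C9-C6 rises to a double bond, C7-C5 rises to a double bond, and C6-C7 drops to a single bond. The oxygen stays bonded to C9 and C5, and the ester group and the cyano group keep their bonds as drawn. One molecule goes in and two come out.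

Counted from the minimum at the reactant end of the path, the energies are electronic, at B3LYP-D3(BJ)/def2-SVP in the gas phase; how far a bond has come is measured by the share made of its change in Wiberg bond order from end to end of the path. The barrier comes to 32.8 kcal/mol, the reaction energy to +7.5 kcal/mol. At the saddle point C9-C4 measures 2.26 Å (bond order 0.31) and C5-C1 measures 2.06 Å (bond order 0.44). There the two breaking bonds have come 60% of their way on the mean; in its class, 90 steps computed alike, the median is 60% and eight of ten lie between 59% and 62%: this step lies at that median. Cut in two at their median reaction energy, +11.2 kcal/mol, these steps stand so: the less uphill half has its saddle points at a median of 60%, the other half at 61%: within a point of each other: in this class the two halves do not part; this step is of the less uphill half. Three classes computed alike, in the order of their median reaction energies, each with that median and with the median of how far the bonds have come at its saddle points: a 1,3-dipolar cycloaddition of a diazo compound to an alkyne, 233 steps: -44.0 kcal/mol, 27%; a [2+2] cycloaddition of a ketene with a carbonyl compound to a beta-lactone, 342 steps: -30.7 kcal/mol, 34%; this step's class, 90 steps: +11.2 kcal/mol, 60%. Within 2 points of the median of this step's class: there lie eight of ten or more of its steps, and so much a next step of the class has to allow for.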